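Groups on the reacting atoms, read off the drawing: `COC(=O)[C:3]1=[CH:8][C@H:4]2[C@@H]([N+](=O)[O-])C[C@@H:9]1[O:1][C:5]2=O>>COC(=O)[C:3]1=[CH:9]C[C@H]([N+](=O)[O-])[CH:4]=[CH:8]1.O=[C:5]=[O:1]`. The step drawn here, read from left to right, is a retro-Diels-Alder loss of carbon dioxide from the bicyclic adduct of a 2-pyrone and an alkene.

C3 carries the methyl ester group and is double-bonded to C8, which bears one hydrogen. C9 sits right next to C3, bears one hydrogen, and holds O1 and a methylene carbon as its other two neighbours. C4 also bears one hydrogen; its neighbours are C8, the carbonyl carbon C5 and the carbon that carries the nitro group. That nitro-bearing carbon is joined to the methylene carbon. The reactant holds a six-membered carbon ring, spanned by a two-atom bridge. C5 and O1 are that bridge, running from C4 to C9, and C5 also carries a carbonyl oxygen.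

Two bonds break: C4-C5 and C9-O1. The whole bridge leaves the carbon ring as `O=[C:5]=[O:1]`, in which O1-C5 rises to a double bond. Inside the carbon ring, C8-C3 drops to a single bond. C4-C8 rises to a double bond, and C3-C9 rises to a double bond. The product `COC(=O)[C:3]1=[CH:9]C[C@H]([N+](=O)[O-])[CH:4]=[CH:8]1` is a six-membered carbon ring with two double bonds, linked through C8-C3, and the ester group stands on C3. The nitro-bearing carbon is bonded to C4 in this ring, with the methylene carbon between it and C9.

Every structure stays as optimised in the gas phase; a solvent model changes the energy alone; every barrier is taken from the reactant at its lowest located minimum; the barriers told here are electronic energies, all at B3LYP-D3(BJ)/def2-SVP. This step's barrier stands at 30.9 kcal/mol in the gas phase and at 30.3 kcal/mol in a conductor-like polarizable continuum model of toluene, a shift of -0.6 kcal/mol with the change of medium. Among the steps counted for the class, 400 in all, the same change of medium shifts the barrier by -0.9 kcal/mol in the median, and by -1.2 kcal/mol to -0.3 kcal/mol in eight of ten; this step belongs to those counted and lies within that span. Should a further step of the class come up, take 0.9 kcal/mol off the value in the gas phase, and the result estimates that step's barrier in the conductor-like model of toluene; that estimate has a margin of 0.6 kcal/mol, the farthest that the span runs from its median; the margin is on the shift alone, not on how true the continuum model is; with 0.6 kcal/mol of margin on 0.9 kcal/mol, eight cases of ten share the sign of the shift, while its size runs from -1.2 kcal/mol to -0.3 kcal/mol. Taking this step as the case, 30.9 kcal/mol less 0.9 kcal/mol is 30.0 kcal/mol; the calculation in the conductor-like model of toluene gives 30.3 kcal/mol; the gap, 0.3 kcal/mol, lies inside the margin; with nothing taken off the gap would be 0.6 kcal/mol.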